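Look at the board: `C=[CH2:6].[H]/N=C(/N)[N:7]=[C:2]=O>>[H]/N=C(/N)[NH:7][C:2](=O)[CH:6]=C`. On the left you have ethene, and C6 is one of its two carbons: it carries H6, a second hydrogen and a double bond to a methylene end. On the right stands its partner. C2 has a double bond to oxygen and a double bond to N7, and N7 is joined to a carbon that bears an amino group and an imine group.

What has to change? Compare the two sides. C2-C6 forms, N7-H6 forms, C6-H6 breaks, and N7-C2 drops to a single bond. All of this belongs to one step, and the product carries a vinyl group on C2 and the former H6 on N7. At the saddle point, C2, C6, H6 and N7 form a ring of four atoms.

Where do the structures come from? The saddle point and the minima on both sides were optimised at B3LYP-D3(BJ)/def2-SVP. Every other level you meet today is a single point on those geometries. Two questions stand open. How high is the barrier of this step at each level? And how much does the number differ from one level to the next? Now fix the convention: what follows is electronic energy at B3LYP-D3(BJ)/def2-SVP in the gas phase wherever nothing else is named, with each barrier counted from the separated molecules.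

Take the shifts before the barriers. Begin with the dispersion term. What is that term worth here? At B3LYP-D3(BJ)/def2-SVP, in electronic energy, the D3(BJ) dispersion term lowers the barrier, counted from the separated molecules, by 4.0 kcal/mol. Now keep the geometries and make a change of level. What does the first such change do to the barrier? In electronic energy in the gas phase, the change from B3LYP-D3(BJ)/def2-SVP to M06-2X/def2-TZVP//B3LYP-D3(BJ)/def2-SVP raises the barrier, counted from the separated molecules, by 6.0 kcal/mol. Then comes one more change, on the same geometries again. And what does this one do? In electronic energy in the gas phase, the change from B3LYP-D3(BJ)/def2-SVP to ωB97M-V/def2-TZVP//B3LYP-D3(BJ)/def2-SVP raises the barrier, counted from the separated molecules, by 4.7 kcal/mol.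

Those were differences. Now the barriers themselves. Keeping the structures of the saddle point and of the minima on both sides as B3LYP-D3(BJ)/def2-SVP gave them, the barrier in electronic energy above the separated molecules in the gas phase is 52.8 kcal/mol at B3LYP-D3(BJ)/def2-SVP, 56.8 kcal/mol at B3LYP/def2-SVP, 58.8 kcal/mol at M06-2X/def2-TZVP and 57.5 kcal/mol at ωB97M-V/def2-TZVP.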